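The groups on and next to the reacting atoms can be read straight from the reaction as drawn, `[H]/N=C(/C)[C:8](=C)[CH2:7]/[C:5](=N/[H])[NH2:6]>>N=[C:5]=[CH2:7].[H]/N=C(/C)[C:8](=C)[NH2:6]`. The bonds that change in this step: a carbon-nitrogen bond forms, a carbon-carbon bond breaks, a carbon-nitrogen bond breaks and a carbon-carbon single bond becomes a double bond; the members of its class, steps that start from one molecule, drawn from two public data sets and recomputed here, share this pattern. The class takes in which changing bonds share an atom and leaves out all else in a structure; in size the members go up to 10 non-hydrogen atoms. The reactant is one open-chain molecule with an amidine group at one end: C5 bears the amino nitrogen N6 and a doubly bonded imine nitrogen. C7 is a methylene carbon standing between C5 and C8. C8 carries a terminal methylene group through a double bond, and its third neighbour is an imine carbon that bears a methyl group and a doubly bonded nitrogen with its hydrogen. In the drawing, C5 and C7 stand between N6 and C8. In the step, C8-N6 forms, C7-C8 breaks, C5-N6 breaks and C7-C5 rises to a double bond. At the saddle point, C5, C7, C8 and N6 form a ring of four atoms. Two molecules leave the step. One is a ketenimine, in which C5 now bears C7 and the imine nitrogen, each through a double bond. The other is an alkene with an amino group, in which C8 now bears N6 in the place that C7 held. Both barriers are electronic energies in the gas phase, counted from the minimum at the reactant end of the path, on geometries from B3LYP-D3(BJ)/def2-SVP. This step's barrier is 92.8 kcal/mol at B3LYP-D3(BJ)/def2-SVP and 93.7 kcal/mol at ωB97M-V/def2-TZVP: it moves by +0.9 kcal/mol. Its class, 419 steps computed alike, has a median of +3.8 kcal/mol for that change, with eight of ten from +0.7 kcal/mol to +7.7 kcal/mol: this step lies inside that span. A median move of +3.8 kcal/mol is less than the scatter around it: the allowance counts for more than the median; take the barrier at B3LYP-D3(BJ)/def2-SVP of a next step computed alike and add the median of its class; the barrier at ωB97M-V/def2-TZVP should lie within 3.9 kcal/mol of that: it held in eight of ten or more of these steps. Left as it stands, this step's 92.8 kcal/mol at B3LYP-D3(BJ)/def2-SVP lies 0.9 kcal/mol from its barrier at ωB97M-V/def2-TZVP; with the median added the sum reads 96.6 kcal/mol and misses by 2.9 kcal/mol: within the allowance; here the barrier at B3LYP-D3(BJ)/def2-SVP taken as it is lies nearer than the sum. The 419 steps counted include this step.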